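Look at the two structures the way the forecaster did. Its first thought was that a linear three-atom unit would add across a carbon-carbon double bond. It expected a single step in which both new bonds would form, though they would not need to form to the same extent.

What can you read off the drawing yourself? Partner A is `CC(=O)[C:4]#[N+:9][O-:2]`, which bears O2, C4 and N9, and partner B is `[CH2:7]=[CH:1]OC(C)C`, which bears C1 and C7. In partner A an acetyl group sits on C4, and C4 is tied to N9, which carries O2. In partner B an isopropoxy group sits on C1, and C7 is the methylene end of the double bond. The whole change is `CC(=O)[C:4]#[N+:9][O-:2].CC(C)O[CH:1]=[CH2:7]>>CC(=O)[C:4]1=[N:9][O:2][C@@H:1](OC(C)C)[CH2:7]1`. C4-C7 forms and O2-C1 forms, so a ring closes. The product ring as drawn has five members.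

How did the forecaster go on from there? The forecaster reasoned that the acetyl group would pull electron density away from C4. It reasoned that the isopropoxy group would push density onto C7. The strongest attraction was therefore expected to run between C4 and C7. The forecaster argued that C1 could tolerate some positive charge next to its alkoxy oxygen, so that the oxygen end should stay further apart than the carbon end. Its guessed lengths for the two contacts followed from that reasoning.

And the barrier? The forecaster thought that the two substituents would bring the relevant orbitals of the two molecules close in energy. It expected the addition to be facile on that account. The cost, in the forecaster's view, would come from the entropy of bringing two molecules together and from the alkene giving up its conjugation with the ether oxygen. Finally, the forecaster reasoned that the ring closure would be strongly exergonic and that the new contacts would still be far from their final lengths. From this it guessed an early transition state.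

Now to the calculation, and geometry comes before energy. At the saddle point the reacting atoms form a ring of five atoms. How long is the carbon-carbon contact there? The optimised structure has a C4-C7 distance of 2.27 Å at the transition state. The forecast of 2.12 Å for C4-C7 was 0.15 Å too short, which counts as a hit. For scale, the finished bond shows a C4-C7 distance of 1.50 Å at the product end of the path.

What about the oxygen end? Here you find an O2-C1 distance of 2.82 Å at the transition state. On this second contact, the forecast of 2.42 Å for O2-C1 was 0.40 Å too short. The closed ring ends with an O2-C1 distance of 1.46 Å at the product end of the path.

Lengths are one measure; you can also ask how much bonding is present. A word on terms: by bond order is meant the Wiberg bond order in the IAO basis, by charge the IAO charge, at B3LYP-D3(BJ)/def2-SVP. With that settled, C4-C7 has covered 23% of the way to its product bond order at the transition state, and O2-C1 has covered 10% of the way to its product bond order. You can also take the pair as a whole: on average the two forming bonds stand at 17% of their change in bond order. Where does that place the saddle point along the path? The blind forecast that the transition state would be early holds: the saddle point is early.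

You may also ask how charge moves between the two molecules. In the computed structure partner B has given up 0.14 e of charge at the transition state. The orbital energies can be set beside this: the gap from the HOMO of partner A to the LUMO of partner B at B3LYP-D3(BJ)/def2-SVP, 8.4 eV, is larger than the gap from the HOMO of partner B to the LUMO of partner A at B3LYP-D3(BJ)/def2-SVP, 3.8 eV.

That leaves the height of the climb. The convention has to be stated once: barriers are counted from the separated molecules; unless something else is named they are given in free energy (harmonic, 1 M), in the gas phase, at M06-2X/def2-TZVP//B3LYP-D3(BJ)/def2-SVP. How high is it, then? For this addition the calculation gives a barrier in free energy (harmonic, 1 M) above the separated molecules at M06-2X/def2-TZVP//B3LYP-D3(BJ)/def2-SVP in the gas phase that comes to 17.8 kcal/mol. As to the height, the blind forecast of 19.0 kcal/mol for the barrier in free energy (harmonic, 1 M) above the separated molecules at M06-2X/def2-TZVP//B3LYP-D3(BJ)/def2-SVP in the gas phase was 1.2 kcal/mol too high, which counts as a hit.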